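The reactant side is one small chain, `C[CH:2]([CH:3]=[O:7])/[CH:8]=N\N`: a central carbon carrying a methyl group, an aldehyde group and the carbon end of a hydrazone. The product side is `C/[CH:2]=[CH:3]/[O:7]/[CH:8]=N\N`, an enol ether in which the aldehyde oxygen holds the hydrazone carbon. One bond forms, C8-O7, and one bond breaks, C8-C2. The reacting atoms form a ring of four atoms at the transition state.

Reactant end of the path, transition state, product end: in that order, the Wiberg orders (IAO basis, at B3LYP-D3(BJ)/def2-SVP) of the bonds that change: C8-O7 0.02, 0.46, 0.99; C8-C2 0.96, 0.41, 0.00; C3-C2 0.97, 1.38, 1.85; C3-O7 1.88, 1.41, 1.03.

C8-O7 joins the carbonyl oxygen to the hydrazone carbon, and C8-C2 is the link from that same carbon to the methyl-bearing carbon of the chain. For this pair, the bonds that form or break have come about equally far at the transition state: between 45% and 58% of their change in bond order.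

The IAO charges on the labelled atoms, at B3LYP-D3(BJ)/def2-SVP, in e, again at the reactant end of the path, the transition state and the product end: C8 -0.07, 0.13, 0.12; C2 -0.17, -0.25, -0.20; C3 0.27, 0.18, 0.05; O7 -0.39, -0.41, -0.32.

C8 is the carbon of the hydrazone group, double-bonded to nitrogen and carrying one hydrogen; it is the atom that changes its neighbour from carbon to oxygen. In the calculation, the largest shift toward positive charge among the labelled atoms on the way to the transition state is C8's: 0.20 e.

Reactant end of the path, transition state, product end: in that order, the sum of the Wiberg orders of the changing bonds that end at one atom: C8 (C8-O7 and C8-C2): 0.98, 0.87, 0.99, the transition state's the lowest of the three.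

For the migration of the hydrazone carbon C8 across the four-atom ring, the calculation gives a barrier of 72.0 kcal/mol in electronic energy above the minimum at the reactant end of the path at ωB97M-V/def2-TZVP//B3LYP-D3(BJ)/def2-SVP in the gas phase.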